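Take the structures as drawn before anything else: `O=c1o[cH:3][cH:9][cH:5][cH:7]1.C1CC1[C:8]#[CH:2]>>O=C1O[C@@H:3]2[CH:9]=[CH:5][C@H:7]1[C:8](C1CC1)=[CH:2]2`. On the pyrone ring, C7 stands next to the carbonyl carbon and C3 carries the ring oxygen. On the alkyne, C8 bears the cyclopropyl group and C2 bears a hydrogen. The step drawn here, read from left to right, is a Diels-Alder reaction of a 2-pyrone with an alkyne.

What has to change? Two bonds form, C7-C8 and C3-C2. In the ring, C5-C9 rises to a double bond, and C9-C3 and C7-C5 drop to a single bond; in the alkyne, C8-C2 drops from a triple to a double bond. The carbonyl group and the ring oxygen remain in the product, where they bridge C7 and C3.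

Before any barrier is quoted, a sceptic asks where its structures come from. The saddle point and the minima on both sides were optimised at B3LYP-D3(BJ)/def2-SVP, and every other level here is a single point on those structures. Three things stay open. How high is the barrier at the level of the optimisation? How much energy lies between the two sides? And how far does each number differ at another level?

What follows is electronic energy at B3LYP-D3(BJ)/def2-SVP in the gas phase wherever nothing else is named, with each barrier counted from the separated molecules. Start with the saddle point: the calculation finds a barrier of 19.6 kcal/mol above the separated molecules, in electronic energy at B3LYP-D3(BJ)/def2-SVP in the gas phase. For the two ends of the step it brings a reaction energy of -37.4 kcal/mol between the separate, relaxed molecules of the two sides, in electronic energy at B3LYP-D3(BJ)/def2-SVP in the gas phase.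

Take B3LYP/6-31G(d). What does its single point give for the saddle point? It comes to a barrier of 27.1 kcal/mol above the separated molecules, in electronic energy at B3LYP/6-31G(d)//B3LYP-D3(BJ)/def2-SVP in the gas phase. And for the two ends of the step? Here stands a reaction energy of -29.4 kcal/mol between the separate, relaxed molecules of the two sides, in electronic energy at B3LYP/6-31G(d)//B3LYP-D3(BJ)/def2-SVP in the gas phase. How large is the shift against the level of the optimisation? In electronic energy in the gas phase, the change from B3LYP-D3(BJ)/def2-SVP to B3LYP/6-31G(d)//B3LYP-D3(BJ)/def2-SVP raises the barrier, counted from the separated molecules, by 7.5 kcal/mol.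

One level remains to be questioned: ωB97X-D/def2-TZVP. Its single point on the saddle point comes to a barrier of 25.9 kcal/mol above the separated molecules, in electronic energy at ωB97X-D/def2-TZVP//B3LYP-D3(BJ)/def2-SVP in the gas phase. The two ends of the step show a reaction energy of -37.3 kcal/mol between the separate, relaxed molecules of the two sides, in electronic energy at ωB97X-D/def2-TZVP//B3LYP-D3(BJ)/def2-SVP in the gas phase. And the shift this time? In electronic energy in the gas phase, the change from B3LYP-D3(BJ)/def2-SVP to ωB97X-D/def2-TZVP//B3LYP-D3(BJ)/def2-SVP raises the barrier, counted from the separated molecules, by 6.3 kcal/mol.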